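Which bonds have to be made and broken between the labelled atoms of `FC(F)(F)c1cccc([C:9](=[S:8])[O:4][c:7]2ccccc2)c1>>FC(F)(F)c1cccc([C:9]([S:8][c:7]2ccccc2)=[O:4])c1`? C7-S8 forms and C7-O4 breaks. As drawn, from left to right, this step is a 1,3 shift of an aryl group from oxygen to sulfur in O-aryl thiono compounds.

What does the reactant hold at these atoms? O4 bridges two carbons, C9 and C7. C7 is a ring carbon of a phenyl group that carries no substituent; its two ring neighbours each bear a hydrogen, and O4 is its one partner outside the ring. S8 is a terminal atom, bound to C9 alone by a double bond.

What stands at C9? It is the thiocarbonyl carbon, with three neighbours: S8, O4 and a ring carbon of a second benzene ring. That ring bears a trifluoromethyl group meta to C9. The molecule carries no formal charge.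

How does the bonding at C9 differ on the other side of the arrow? O4-C9 rises to a double bond and C9-S8 drops to a single bond.

What is new in the product? It is a thioester. S8 now bridges C9 and C7 and bears the phenyl group, and O4 is a carbonyl oxygen bound to C9 alone.

Gas phase, electronic energies, barriers from the reactant at its lowest located minimum; the geometries come from B3LYP-D3(BJ)/def2-SVP. 42.5 kcal/mol at B3LYP-D3(BJ)/def2-SVP, 44.0 kcal/mol at ωB97M-V/def2-TZVP: this step's barrier moves by +1.5 kcal/mol between the two. The moves of 253 steps computed alike in its class have the median +1.6 kcal/mol; the middle eight tenths reach from +1.0 kcal/mol to +2.2 kcal/mol: this step lies inside that span. The ωB97M-V/def2-TZVP barrier of a next step computed alike is estimated from its B3LYP-D3(BJ)/def2-SVP barrier by adding the class's median, and 0.6 kcal/mol is the allowance: in eight of ten cases or more a counted step stayed within the allowance. This step's own barriers, 42.5 kcal/mol at B3LYP-D3(BJ)/def2-SVP and 44.0 kcal/mol at ωB97M-V/def2-TZVP, differ by 1.5 kcal/mol; the sum with the median is 44.1 kcal/mol, 0.1 kcal/mol the distance left: within the allowance. This step is itself among the 253 steps counted.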